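I start with what is drawn. The azide is `N#CC[N:1]=[N+:3]=[N-:8]`. N1 carries a methylene group, and that methylene carries the cyano group. N3 sits in the middle with the formal positive charge, and N8 is the terminal nitrogen with the formal negative charge. The alkene is `C[CH:6]=[CH2:2]`. C6 bears the methyl group. C2 is the plain methylene end.

Now I join them. N1-C6 forms. N8-C2 forms. C6-C2 drops to a single bond, and so does N1-N3. The product `C[C@@H:6]1[N:1](CC#N)[N:3]=[N:8][CH2:2]1` is a five-membered ring that keeps a double bond between N3 and N8.

What would one expect from this alone? The forecaster reasoned that the cyano group is not conjugated with the azide and would shift its orbitals only mildly. It thought that the methyl group would do little for the alkene, so the orbital gap between the partners should stay wide. Both partners were expected to bend out of shape before any bonding pays back, so the forecaster expected a slow addition. For the reaction energy it reasoned that two new single bonds should outweigh the pi bonds given up.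

Now I need energies, and a convention: energies are given in electronic energy at ωB97M-V/def2-TZVP//B3LYP-D3(BJ)/def2-SVP in the gas phase, unless something else is named, and a barrier is counted from the separated molecules. For this saddle point I arrive at a barrier in electronic energy above the separated molecules at ωB97M-V/def2-TZVP//B3LYP-D3(BJ)/def2-SVP in the gas phase that comes to 18.1 kcal/mol. Concerning that height, the blind forecast of 23.0 kcal/mol for the barrier in electronic energy above the separated molecules at ωB97M-V/def2-TZVP//B3LYP-D3(BJ)/def2-SVP in the gas phase lies 4.9 kcal/mol over the calculated value. The ring closure itself comes with a -34.6 kcal/mol reaction energy in electronic energy between the separate, relaxed molecules of the two sides at ωB97M-V/def2-TZVP//B3LYP-D3(BJ)/def2-SVP in the gas phase. The blind forecast of -28.0 kcal/mol for the reaction energy in electronic energy between the separate, relaxed molecules of the two sides at ωB97M-V/def2-TZVP//B3LYP-D3(BJ)/def2-SVP in the gas phase lies 6.6 kcal/mol over the calculated value.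

Next question: from where do I count? The two partners form a complex on the way in, and from that zero I get a barrier in electronic energy above the complex of the two partners at ωB97M-V/def2-TZVP//B3LYP-D3(BJ)/def2-SVP in the gas phase that comes to 21.7 kcal/mol.

Then the level of theory. I keep the geometries and change the method: with the saddle point and the minima on both sides kept as optimised at B3LYP-D3(BJ)/def2-SVP, the barrier in electronic energy above the separated molecules in the gas phase comes to 11.7 kcal/mol at B3LYP-D3(BJ)/def2-SVP, 14.7 kcal/mol at PBE0-D3(BJ)/def2-TZVP, 16.8 kcal/mol at ωB97X-D/6-311+G(d,p), 19.6 kcal/mol at ωB97X-D/def2-TZVP and 18.1 kcal/mol at ωB97M-V/def2-TZVP.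

The medium comes at the end of my list. For acetonitrile, going from the gas phase to a conductor-like polarizable continuum model of acetonitrile at B3LYP-D3(BJ)/def2-SVP, in electronic energy, raises the barrier, counted from the separated molecules, by 1.2 kcal/mol. For toluene, going from the gas phase to a conductor-like polarizable continuum model of toluene at B3LYP-D3(BJ)/def2-SVP, in electronic energy, moves the barrier, counted from the separated molecules, by 0.7 kcal/mol, which counts as about the same.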